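The forecaster had the drawing, the bonds that change, the level, the medium and the question asked. It saw nothing of what the calculation found: no energy, no length, no bond order. The step on the page is `F/[C:9]([CH:7]=[CH2:2])=[CH:3]\COC/[CH:6]=[CH:1]/Cl>>F[C:9]1=[CH:7][CH2:2][C@H:1](Cl)[C@H:6]2COC[C@H:3]12`. As drawn, from left to right, this step is an intramolecular Diels-Alder reaction.

Read it as you would read any scheme. The open chain has a four-carbon diene at one end, running C2, C7, C9, C3, with a fluorine on C9. At the other end stands an alkene, C6 and C1, with a chlorine on C1. A methylene, an oxygen and a second methylene link C3 to C6. Two new bonds form, C2-C1 and C3-C6. In the drawn product C2-C7 drops to a single bond, C9-C3 drops to a single bond and C1-C6 drops to a single bond, while C7-C9 rises to a double bond that still carries the fluorine. The product holds a six-membered carbon ring fused to a five-membered ring containing the oxygen.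

From this much the forecaster began with the two substituents. The forecaster judged that neither partner would be strongly polarized. It reasoned that the chlorine would be only a weak activator and that the fluorine would do little for the diene. The forecaster expected a barrier above that of an activated bimolecular case. The two new bonds should be unequal, the forecaster argued. The forecaster reasoned that the tether would hold C3 and C6 close, so C3-C6 should be the shorter of the two at the transition state. It reasoned that C2-C1 should stay longer because C1 would be farther from the tether and would carry the chlorine. The forecaster pictured both new bonds still long and the diene only partly flattened. It concluded that the transition state should be central.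

Now to the calculation. The setting, unless another is named: electronic energy, ωB97M-V/def2-TZVP//B3LYP-D3(BJ)/def2-SVP, the gas phase, with a barrier measured from the reactant at its lowest located minimum. The optimised transition state has a single imaginary frequency of 485i cm-1, and the ring fusion there is trans. The climb to that point comes to a 31.4 kcal/mol barrier at ωB97M-V/def2-TZVP//B3LYP-D3(BJ)/def2-SVP in the gas phase, in electronic energy, above the reactant at its lowest located minimum. The blind forecast of 27.0 kcal/mol for the barrier in electronic energy above the reactant at its lowest located minimum at ωB97M-V/def2-TZVP//B3LYP-D3(BJ)/def2-SVP in the gas phase lies 4.4 kcal/mol under the calculated value. Next comes the closed product, with a reaction energy of -37.9 kcal/mol at ωB97M-V/def2-TZVP//B3LYP-D3(BJ)/def2-SVP in the gas phase, in electronic energy, between the reactant and the product, each at its lowest located minimum.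

Back at the saddle point, a chemist wants to see the two new bonds one at a time. Take the bond that closes the oxygen ring. The optimised structure has C3-C6 at 2.18 Å at the transition state, against C3-C6 at 1.53 Å at the product end of the path. The blind forecast of 2.15 Å for C3-C6 at the transition state is 0.03 Å shorter than the calculated value and counts as a hit. Now the other end of the diene, where the chlorine-bearing carbon comes in. Here the structure has C2-C1 at 2.32 Å, against C2-C1 at 1.54 Å at the product end of the path. The blind forecast of 2.45 Å for C2-C1 at the transition state is 0.13 Å longer than the calculated value and counts as a hit. Set side by side, C2-C1 at the transition state, 2.32 Å, is longer than C3-C6, 2.18 Å. As for the motion over the top, of the stretching of the two forming bonds in the imaginary mode, C2-C1 makes up 61%.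

Lengths are one measure, and bond orders are another. Bond orders are Wiberg bond orders in the IAO basis and charges are IAO charges, at B3LYP-D3(BJ)/def2-SVP. The bond order of C2-C1 at the transition state, 0.34, and that of C3-C6, 0.35, are about the same. The two outer links of the diene and the link of the alkene show a bond order of 1.54 for C2-C7 at the transition state, a bond order of 1.43 for C9-C3 and a bond order of 1.50 for C1-C6. The link in the middle of the diene stands at a bond order of 1.33 for C7-C9. Over the whole route, the path runs in one stage, and along the path C3-C6 and C2-C1 change together. The two forming bonds have made 35% of their change in bond order on average at the transition state. As to where on the route the saddle point sits, the blind forecast that the transition state would be central does not hold: the transition state is early.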